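`[CH2:6]=[N+:4]=[N-:2].CC/[CH:5]=[CH:1]/C`

The ring in which the bonds change has five atoms, C6, N4, N2, C5 and C1, and they stand labelled in the reaction `[CH2:6]=[N+:4]=[N-:2].CC/[CH:5]=[CH:1]/C>>CC[C@@H:5]1[N:2]=[N:4][CH2:6][C@H:1]1C`.

As drawn, from left to right, this step is a 1,3-dipolar cycloaddition of a diazo compound to an alkene.

What comes in from the left? Diazomethane brings a chain of three atoms: C6 is its methylene end, N4 is the central nitrogen with a formal positive charge, and N2 is the terminal nitrogen with a formal negative charge. The alkene is a pentene with the double bond C1-C5 inside its chain. C1 carries a methyl group, C5 carries an ethyl group, and the two groups stand trans across that double bond.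

What stands on the right? One molecule, a pyrazoline, whose ring holds N2 and N4 as neighbours and carries no formal charge.

Which bonds are new? C6-C1 forms, and N2-C5 forms.

What becomes of the drawn double bonds at the carbons? C1-C5 drops to a single bond, and C6-N4 drops to a single bond.

The class is one in which two molecules become one; energies, geometries and harmonic frequencies alike come from B3LYP-D3(BJ)/def2-SVP, gas phase; both reaction energies are differences between the separate, relaxed molecules of the two sides, product side less reactant side.

For this step the calculation gives a reaction energy of -33.9 kcal/mol in electronic energy and of -28.0 kcal/mol with zero-point energy: its correction is +5.9 kcal/mol.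

Zero-point energy is what vibrations hold even at absolute zero; where two molecules join, part of their translation and rotation turns into new vibrations, which add to the product side's zero-point energy.

Leaving the class aside and counting all 22,029 computed steps in which two molecules become one, none larger than 28 non-hydrogen atoms, the corrections have their median at +4.5 kcal/mol; +3.4 kcal/mol to +5.6 kcal/mol holds four in five; so a step of no known class is estimated by its electronic reaction energy plus 4.5 kcal/mol, with 1.1 kcal/mol as the margin. That margin comes from the classes counted, most of them cycloadditions, and holds less often outside them.

In this one class 719 steps are counted: median correction +4.9 kcal/mol, four fifths of them between +4.1 kcal/mol and +5.6 kcal/mol; this step's own correction lies over that range.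

With the class known, add 4.9 kcal/mol to a further step's electronic reaction energy to get the one with zero-point energy, with a margin of 0.8 kcal/mol, as far as that range reaches from the median; both margins are on the correction between the two kinds of energy, neither on the level's own error.

This step by the coarser rule: -29.4 kcal/mol, against -28.0 kcal/mol from the calculation, a gap of 1.4 kcal/mol, outside that rule's margin of 1.1 kcal/mol.

The class's rule yields -33.9 kcal/mol plus 4.9 kcal/mol, that is -29.0 kcal/mol, and leaves 1.0 kcal/mol to the computed -28.0 kcal/mol: outside the class's margin of 0.8 kcal/mol; of the two the class's rule lands nearer.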